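Question: for the shift of the aldehyde hydrogen in `CC(C)=CC=O` that gives `CC(C)C=C=O`, how high is the barrier, how long are the two partial bonds to hydrogen at the saddle point, and where does the saddle point stand between reactant and product?

The forecaster could see the two drawn structures, the list of bonds that change, the method and the medium; it could see no number from the calculation. With labels the step is `C[C:5](C)=[CH:2][CH:4]=O>>C[CH:5](C)[CH:2]=[C:4]=O`. In the reactant H4 is bonded to the carbonyl carbon C4, and C5 carries two methyl groups and a double bond to C2. In the product the former H4 is bonded to C5. Between the two drawings C5-H4 forms and C4-H4 breaks, C5-C2 drops to a single bond, and C4-C2 rises to a double bond. At the transition state the reacting atoms C4, C2, C5 and H4 form a ring of four atoms.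

The forecaster reasoned that a hydrogen shift through so small a ring would have poor orbital overlap and should therefore cost a great deal of energy. It expected some relief from a fairly weak bond between the aldehyde carbon and its hydrogen. The forecaster thought that the acyl carbon could use an in-plane orbital while the carbonyl group took on ketene character. It also expected the two methyl groups to stabilise any cationic or radical character on C5. The forecaster assumed that the product would give up the conjugation of the enal and should lie above the reactant, and it combined that expectation with the small ring to arrive at its barrier. For the geometry the forecaster argued that a climb in energy should give a saddle point like the product. It therefore expected the breaking bond to hydrogen to be strongly stretched and the forming one to be the shorter of the two, and it called the transition state late.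

The RGD1 data set reports no path followed from this saddle point at a DFT level; it assigned the saddle point to this reaction with a trained classifier. The saddle point and the energies are the set's: electronic energies at B3LYP-D3/TZVP in the gas phase, each side as the set optimised it. Ours, at B3LYP-D3(BJ)/def2-SVP on the set's geometries, are the bond orders (Wiberg, IAO basis) and the IAO charges.

The optimised saddle point has C5-H4 measuring 1.61 Å at the transition state; the forecast of 1.38 Å for C5-H4 came out 0.23 Å too short. For the other bond to hydrogen the geometry shows C4-H4 measuring 1.34 Å, and the forecast of 1.62 Å for C4-H4 came out 0.28 Å too long. The carbon skeleton at that point carries a bond order of 1.48 for C4-C2 and a bond order of 1.20 for C5-C2. On each bond's share of its change: C5-H4 has made 36% of its change in bond order, and C4-H4 has made 43% of its change in bond order. On average the two forming and breaking bonds stand at 40% of their change in bond order. As to the position of the saddle point, the blind forecast that the transition state would be late does not hold: the saddle point is early.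

Now the energies. Between the two sides the calculation gives a 4.4 kcal/mol reaction energy. The back reaction has a reverse barrier above the product that comes to 66.4 kcal/mol. In the forward direction the data set has a 70.8 kcal/mol barrier above the reactant; the blind forecast of 80.0 kcal/mol for the barrier came out 9.2 kcal/mol too high.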